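One bond has to form and one has to break in `C[O:8][C:4][CH2:3]F>>C[O:8]/[CH:4]=[CH:3]/F`: H3-C4 forms and H3-C3 breaks. C4 starts with two bonds, one to O8 and one to C3, and O8 carries a methyl group. C3 carries a fluorine and two hydrogens, H3 among them. Once H3 has moved across, C4 bears O8, the former H3 and C3, and C3-C4 rises to a double bond. As drawn, from left to right, this step is a 1,2-shift of hydrogen in a singlet carbene.

How high is the saddle point between these two structures? A figure for it needs a convention. Barriers are counted from the reactant at its lowest located minimum; unless something else is named they are given in electronic energy, in the gas phase, at ωB97M-V/def2-TZVP//B3LYP-D3(BJ)/def2-SVP. The shift of H3 has a barrier in electronic energy above the reactant at its lowest located minimum at ωB97M-V/def2-TZVP//B3LYP-D3(BJ)/def2-SVP in the gas phase that comes to 25.4 kcal/mol.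

Does that figure stay put when the bare electronic energy gives way to other kinds of energy? With zero-point energy the step shows a barrier in electronic energy with zero-point energy above the reactant at its lowest located minimum at ωB97M-V/def2-TZVP//B3LYP-D3(BJ)/def2-SVP in the gas phase that comes to 23.1 kcal/mol. Enthalpy comes next, with a barrier in enthalpy above the reactant at its lowest located minimum at ωB97M-V/def2-TZVP//B3LYP-D3(BJ)/def2-SVP in the gas phase that comes to 22.8 kcal/mol. Free energy then brings a barrier in free energy (harmonic, 1 atm) above the reactant at its lowest located minimum at ωB97M-V/def2-TZVP//B3LYP-D3(BJ)/def2-SVP in the gas phase that comes to 23.5 kcal/mol. With the low modes after Grimme, the step shows a barrier in free energy (low modes after Grimme, 1 atm) above the reactant at its lowest located minimum at ωB97M-V/def2-TZVP//B3LYP-D3(BJ)/def2-SVP in the gas phase that comes to 23.4 kcal/mol.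

What does the choice of standard state do? The standard state of a free energy for a dissolved species fixes the concentration at which that species is counted. In the harmonic treatment, the calculation arrives at a barrier in free energy (harmonic, 1 M) above the reactant at its lowest located minimum at ωB97M-V/def2-TZVP//B3LYP-D3(BJ)/def2-SVP in the gas phase that comes to 23.5 kcal/mol. With the low modes after Grimme, the step has a barrier in free energy (low modes after Grimme, 1 M) above the reactant at its lowest located minimum at ωB97M-V/def2-TZVP//B3LYP-D3(BJ)/def2-SVP in the gas phase that comes to 23.4 kcal/mol.

What do other functionals make of the same structures? The barrier in electronic energy above the reactant at its lowest located minimum in the gas phase, always with the saddle point and the minima on both sides as optimised at B3LYP-D3(BJ)/def2-SVP, comes to 25.6 kcal/mol at B3LYP-D3(BJ)/def2-SVP, 23.6 kcal/mol at PBE0-D3(BJ)/def2-TZVP, 25.3 kcal/mol at ωB97X-D/def2-TZVP and 25.4 kcal/mol at ωB97M-V/def2-TZVP. Against the level that produced the geometries, each one can be read as a shift. For the first of them, going from B3LYP-D3(BJ)/def2-SVP to PBE0-D3(BJ)/def2-TZVP//B3LYP-D3(BJ)/def2-SVP, in electronic energy in the gas phase, lowers the barrier, counted from the reactant at its lowest located minimum, by 2.0 kcal/mol. For the second, going from B3LYP-D3(BJ)/def2-SVP to ωB97X-D/def2-TZVP//B3LYP-D3(BJ)/def2-SVP, in electronic energy in the gas phase, moves the barrier, counted from the reactant at its lowest located minimum, by 0.3 kcal/mol, which counts as about the same.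

And what happens to the barrier inside a continuum medium? The calculation holds two models for each of two media. For the first medium, going from the gas phase to a conductor-like polarizable continuum model of acetonitrile at B3LYP-D3(BJ)/def2-SVP, in electronic energy, lowers the barrier, counted from the reactant at its lowest located minimum, by 1.8 kcal/mol, and going from the gas phase to the SMD (solvation model based on density) continuum model of acetonitrile at B3LYP-D3(BJ)/def2-SVP, in electronic energy, lowers the barrier, counted from the reactant at its lowest located minimum, by 2.0 kcal/mol. For the second medium, going from the gas phase to a conductor-like polarizable continuum model of toluene at B3LYP-D3(BJ)/def2-SVP, in electronic energy, moves the barrier, counted from the reactant at its lowest located minimum, by 0.8 kcal/mol, which counts as about the same, and going from the gas phase to the SMD (solvation model based on density) continuum model of toluene at B3LYP-D3(BJ)/def2-SVP, in electronic energy, moves the barrier, counted from the reactant at its lowest located minimum, by 0.7 kcal/mol, which counts as about the same.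

Where does the step lead, once the saddle point is passed?

The step has a reaction energy in electronic energy between the minima at the two ends of the path at B3LYP-D3(BJ)/def2-SVP in the gas phase that comes to -49.5 kcal/mol.

The step has a reaction energy in electronic energy between the minima at the two ends of the path at ωB97M-V/def2-TZVP//B3LYP-D3(BJ)/def2-SVP in the gas phase that comes to -44.8 kcal/mol.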